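How high is the barrier for this copper step? Start with the drawing, an aryl bromide and a copper amidate complex: `Cc1ccc2oc(=S)n(Cc3cc[c:1]([Br:3])cc3)c2c1.[Cu:4]<-1([N:2]2CCCC2=O)<-[n]2ccccc2-c2cccc[n]21>>[Cu:4]<-1([N:2]2C(CCC2)=O)([c:1]2ccc(Cn3c4cc(C)ccc4oc3=S)cc2)([Br:3])<-[n]2ccccc2-c2[n]1cccc2`

The step is the cleavage of an aryl-halogen bond at a neutral copper complex, an oxidative addition. As the drawing has it, Cu4-C1 and Cu4-Br3 form while C1-Br3 breaks. In the drawing an arrow marks a bond for which the ligand gives both electrons. Both geometries and energies were obtained with OrbMol v2, which is a neural network potential. What sits on the metal? The ligands on Cu4 at the start include bipyridine and a deprotonated pyrrolidinone. N2 belongs to the lactam ring and is bonded to Cu4, and both bipyridine nitrogens are bonded to Cu4 too. On the aryl partner, C1 carries Br3, and the para carbon carries a methylene bonded to the ring nitrogen of a methylbenzoxazole thione. The two drawn molecules make up a single complex at the start. At the start the aryl halide lies beside the complex and is not bound to Cu4, so the barrier holds its whole approach.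

The forecaster had the drawing, the kind of step, the method and a note on the starting form, and no number. The forecaster took Cu4 for a filled-shell univalent centre, with the anionic N2 pushing electron density onto the metal and helping its filled orbitals feed into the antibonding orbital of C1-Br3. The forecaster reasoned, though, that copper held its d electrons tightly and that the trivalent state was costly to reach, so it judged the step still demanding. The para substituent seemed electronically almost neutral, and the gas phase offered nothing to stabilise the charge moving toward Br3. The forecaster pictured a concerted three-centre saddle point, with Cu4 sliding over C1 and Br3 bending toward the metal, and judged the barrier high, partly because dispersion contact stabilised the starting minimum. The trivalent product looked crowded and only weakly stabilised, with the new bonds to Cu4 offsetting part of the cost, so it was placed uphill. The forecaster reasoned that an uphill step pointed to a late saddle point, with Cu4-C1 almost formed and C1-Br3 well stretched.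

All three points were computed with paired spins, as a singlet. OrbMol v2 aims to copy ωB97M-V/def2-TZVPD; a small network taught at that level on similar steps corrected the electronic energies. The electronic energies hold no zero-point energy. The zero is the starting form, in gas-phase electronic energy. Now the energies: the step costs a 30.0 kcal/mol barrier. Just one starting conformer and arrangement of the partners was followed. For the barrier the guess, 30.0 kcal/mol, equals what was computed. The second minimum sits 23.5 kcal/mol above the first. That leaves 6.5 kcal/mol for the reverse step. On end minus start the forecaster gave 12.0 kcal/mol, which is 11.5 kcal/mol too low.

Now the geometry, bond by bond. C1-Br3 stands at 2.23 Å at the saddle, against 1.90 Å at the start and 3.12 Å at the end. The forecast of 2.25 Å for C1-Br3 at the saddle point came out 0.02 Å too long. Cu4-C1 goes from 2.05 Å in the transition state to 1.90 Å at the end. The guess for Cu4-C1 at the transition state, 1.98 Å, ended up 0.07 Å too short. At the transition state Cu4-Br3 is 2.37 Å, at the end 2.35 Å. Cu4-N2 is 1.96 Å at the transition state and 1.90 Å at the end. Two angles finish the picture: the angle C1-Cu4-Br3 passes from 60° at the transition state to 94° at the end, and the angle N2-Cu4-C1 is 98° at the saddle and 81° at the end.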